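`C[C:9]([CH3:5])=[C:7](C)[CH-:4][N+:1]#[C:8]C#N>>C[C:9](=[CH2:5])/[C:7](C)=[CH:4]\[N:1]=[CH:8]\C#N`

`C[C:9]([CH3:5])=[C:7](C)[CH-:4][N+:1]#[C:8]c1cccc(C#N)c1>>C[C:9](=[CH2:5])/[C:7](C)=[CH:4]\[N:1]=[CH:8]\c1cccc(C#N)c1`

As drawn, from left to right, either reaction is a [1,6] shift of hydrogen from a methyl group, cis to the dipole on the far carbon of the vinyl group, to the nitrile carbon of a C-vinyl nitrile ylide, giving a 2-azatriene.

The single change between the two structures sits on C8: the cyano member has a cyano group there, the 3-cyanophenyl member a 3-cyanophenyl group. C8 is itself a reacting atom, the one that takes up the hydrogen, and the changed group stands directly on it. In the cyano member, the carbon of the cyano group is bound to C8. In the 3-cyanophenyl member, a ring carbon is bound to C8, and the group's own cyano sits at the meta position of that ring, away from the reacting atoms.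

The rest of the reactant is the same in both. N1 carries the formal plus charge and stands between C8 and C4. C4 carries the formal minus charge and one hydrogen. C4 is bonded to C7, which has a methyl group and a double bond to C9. C9 carries two methyl groups, and one of them is C5, which holds H5.

In both reactions H5-C8 forms and H5-C5 breaks. As drawn, C5-C9 rises to a double bond, C9-C7 drops to a single bond, C7-C4 rises to a double bond, and N1-C8 drops from a triple to a double bond. The formal charges on N1 and C4 are gone in the products. Each product is a neutral open chain with a methylene end at C5, and C8 now bears the former H5 next to the group it carried from the start.

No structure is optimised anew for the other kind of energy: geometries and harmonic frequencies are those of B3LYP-D3(BJ)/def2-SVP; all barriers here come from one level, B3LYP-D3(BJ)/def2-SVP, in the gas phase; a gap is called only where it is larger than 1.0 kcal/mol; a barrier means, for both members, the height above the reactant at its lowest located minimum; for the free energies every molecule counts as an ideal gas at 1 atm and 298.15 K.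

The barriers in electronic energy are 13.9 kcal/mol for the cyano member and 11.6 kcal/mol for the 3-cyanophenyl member: the 3-cyanophenyl member has the lower barrier, by 2.3 kcal/mol.

In free energy the calculation gives 13.5 kcal/mol for the cyano member and 11.5 kcal/mol for the 3-cyanophenyl member, a gap of 2.0 kcal/mol with the 3-cyanophenyl member as the lower.

Between electronic energy and free energy the two barriers move by -0.4 kcal/mol (the cyano member) and -0.1 kcal/mol (the 3-cyanophenyl member); the gap between the two, counted as the 3-cyanophenyl member's barrier less the cyano member's, changes from -2.3 kcal/mol to -2.0 kcal/mol, by 0.3 kcal/mol.

For the 123 pairs counted in this class, which 113 reactions make up, a barrier's move has a median size of 0.7 kcal/mol, a gap's move one of 0.3 kcal/mol, and eight of ten gaps move by no more than 0.8 kcal/mol; where the gap is called in electronic energy, in 40 pairs, the order holds in free energy in 30, turns in none and is too close to call in 10; this pair is one of those counted.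

For a further pair of this class, the estimate of the gap in free energy is the gap in electronic energy, to within 0.8 kcal/mol in eight cases of ten; the barriers themselves move at least twice as far: 0.7 kcal/mol in the median against 0.3 kcal/mol; none of these numbers says how accurate the harmonic treatment is.

The gap of this pair moves by 0.3 kcal/mol, which lies within the 0.8 kcal/mol that covers eight cases of ten; and the order stands: the lower barrier is the 3-cyanophenyl member's in electronic energy and in free energy.

How often such an estimate holds was counted on some computed cases of the class; for further cases it may hold less often.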